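Notes for later, sulfine step. Start at the reactant end, with two separate molecules in the drawing: `COCC(COC)=[S+][O-]` and `C#CC`. The whole change as drawn, with labels on the reacting atoms, is `COC[C:6](COC)=[S+:5][O-:9].C[C:2]#[CH:1]>>COC[C:6]1(COC)[S:5][O:9][CH:1]=[C:2]1C`. The step drawn here, read from left to right, is a 1,3-dipolar cycloaddition of a sulfine (a thiocarbonyl oxide) to an alkyne.

What sits where on the left side: C6 carries two methoxymethyl groups and is drawn double to S5. S5 bears the formal plus charge, and O9, drawn single to S5, bears the formal minus charge. That makes C6, S5 and O9 a three-atom unit with C6 and O9 as its two ends. In the alkyne, C1 is the terminal carbon with its hydrogen, C2 is the inner carbon with the methyl group, and C2-C1 is drawn triple.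

On the right side the ends of the three-atom unit are tied to the alkyne carbons, C6 to C2 and O9 to C1. Two bonds form, C6-C2 and O9-C1, and they close a five-membered ring of C6, S5, O9, C1 and C2. In the drawing C6-S5 drops to a single bond, C2-C1 is double, and both formal charges are gone. C6 now has four single bonds: its two methoxymethyl groups, S5 and C2. S5-O9 is drawn single on both sides.

Ground rules for the numbers: the level is B3LYP-D3(BJ)/def2-SVP in the gas phase and the energies are given in electronic energy, unless something else is named; a barrier is counted from the complex of the two partners. Bond orders are Wiberg bond orders in the IAO basis.

The atoms to watch along the path are C6 with C2 and O9 with C1. In the calculation, at 25% of the stretch of the path in which the bonds change the electronic energy at B3LYP-D3(BJ)/def2-SVP in the gas phase is 17.6 kcal/mol above the complex of the two partners, with C6-C2 at 2.45 Å (bond order 0.17), O9-C1 at 2.23 Å (0.19).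

Where does the transition state lie? The transition state comes at 38% of the stretch of the path in which the bonds change.

How high is it? The calculation finds a barrier in electronic energy above the complex of the two partners at B3LYP-D3(BJ)/def2-SVP in the gas phase that comes to 19.8 kcal/mol. Right beside it stands a barrier in electronic energy above the complex of the two partners at ωB97M-V/def2-TZVP//B3LYP-D3(BJ)/def2-SVP in the gas phase that comes to 27.8 kcal/mol.

How far have the two forming bonds come there? The two forming bonds have made 30% of their change in bond order at the transition state, on average: by that measure (under 40% early, over 60% late) it is early; where it lies on the way, in per cent of the stretch, is another measure. The path runs in one stage.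

Beyond the transition state, look again at C6 with C2 and O9 with C1: at 75% of the stretch of the path in which the bonds change the electronic energy at B3LYP-D3(BJ)/def2-SVP in the gas phase is 9.2 kcal/mol below the complex of the two partners, with C6-C2 at 1.89 Å (bond order 0.80), O9-C1 at 1.66 Å (0.85). At 75% of that stretch the path is not yet at its end: the energy there lies 42.1 kcal/mol above the minimum at the product end of the path. For the whole step the calculation has a reaction energy of -51.3 kcal/mol in electronic energy between the minima at the two ends of the path at B3LYP-D3(BJ)/def2-SVP in the gas phase. The def2-SVP basis is too small for the bonds of oxidised sulfur. With the geometries unchanged, a better level, ωB97M-V/def2-TZVP, gives this step a reaction energy of -42.5 kcal/mol.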